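Bonds to make in `Br[C:4]#[N+:2][O-:9].O=C1C=CC(=O)[CH:7]=[C:8]1F>>O=C1C=CC(=O)[C@@H:7]2[O:9][N:2]=[C:4](Br)[C@:8]12F`: C4-C8 and O9-C7. Bonds to break outright: none. Two drawn bonds do change order. C4-N2 is a triple bond in the nitrile oxide and drops to a double bond in the product. C8-C7 is a ring double bond of the quinone and drops to a single bond.

Start from the partners. The nitrile oxide `[O-:9][N+:2]#[C:4]Br` is a chain: bromine on C4, C4 on N2, N2 on O9, with a formal plus charge on N2 and a formal minus charge on O9. C4 and O9 flank N2, and these two are the atoms that pick up new bonds. The quinone `O=C1C=CC(=O)[C:8](F)=[CH:7]1` is a six-membered ring with two carbonyl groups opposite each other and two carbon-carbon double bonds. One double bond carries only hydrogens and is drawn unchanged in the product. The other is C8-C7, with fluorine on C8 and hydrogen on C7, and each of those two carbons is bonded to a carbonyl carbon.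

Now the pairing as drawn: C4 goes to C8, the fluorine-bearing carbon, and O9 goes to C7, the hydrogen-bearing one. Trace the atoms round and a new ring appears in `O=C1C=CC(=O)[C@@:8]2(F)[C:4](Br)=[N:2][O:9][C@@H:7]12`: O9, N2, C4, C8, C7, five-membered, fused to the six-membered ring along C8-C7. C4 keeps its bromine and N2 stays bonded to O9. C8 now holds fluorine, C4, C7 and a carbonyl carbon; C7 holds hydrogen, O9, C8 and the other carbonyl carbon. Both are stereocentres as drawn.

At the saddle point the reacting atoms C4, N2, O9, C7 and C8 form a ring of five atoms. How high is that saddle point?

Each number in a solvent rests on single points at the gas-phase geometries, in electronic energy at B3LYP-D3(BJ)/def2-SVP, and is set against the gas phase; the barrier is counted from the complex of the two partners; up to 0.5 kcal/mol counts as about the same. The calculation finds a barrier of 14.2 kcal/mol in the gas phase. The bromine on C4 and the fluorine on C8 stay in place as drawn. With the conductor-like model, acetonitrile raises the barrier by 0.6 kcal/mol; toluene raises it by 0.3 kcal/mol: the second counts as about the same as in the gas phase. With SMD, acetonitrile raises the barrier by 0.2 kcal/mol; toluene raises it by 0.3 kcal/mol: both count as about the same as in the gas phase. The conductor-like model and SMD lie within 0.5 kcal/mol of each other in the barrier, for each solvent. By charge is meant the IAO charge. The labelled atoms are C4, N2 and O9 of the nitrile oxide and C7 and C8 of the quinone ring, and at them C4-C8 and O9-C7 form, C4-N2 drops to a double bond and C8-C7 drops to a single bond. At the transition state the labelled atoms bear 0.33 e less charge, signs aside, than at the reactant end of the path. In every 100 steps computed alike whose labelled atoms bear over 0.10 e less charge, signs aside, at the transition state, acetonitrile in the conductor-like model lowers the barrier in 31, raises it in 33 and leaves it about the same in 36: this step belongs to the 33 with the higher barrier; in SMD acetonitrile leaves this step's barrier about the same.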